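In the azide `Fc1cccc([N:8]=[N+:9]=[N-:6])c1` the fluorophenyl ring sits on N8, N9 is the middle nitrogen, and N6 at the end carries no group. In the alkyne `COC[C:3]#[CH:1]` the methoxymethyl group sits on C3, and C1 carries a hydrogen. Each molecule has two reacting ends, so there are two ways to join them.

The substituted carbon at substituted nitrogen path is drawn as `Fc1cccc([N:8]=[N+:9]=[N-:6])c1.COC[C:3]#[CH:1]>>COC[c:3]1[n:8](-c2cccc(F)c2)[n:9][n:6][cH:1]1`: N8-C3 forms, N6-C1 forms, and the product is `COC[c:3]1[cH:1][n:6][n:9][n:8]1-c1cccc(F)c1`. There the fluorophenyl ring and the methoxymethyl group stand on neighbouring ring atoms, N8 and C3. The substituted carbon at terminal nitrogen path is drawn as `Fc1cccc([N:8]=[N+:9]=[N-:6])c1.COC[C:3]#[CH:1]>>COC[c:3]1[n:6][n:9][n:8](-c2cccc(F)c2)[cH:1]1`: N8-C1 forms, N6-C3 forms, and the product is `COC[c:3]1[cH:1][n:8](-c2cccc(F)c2)[n:9][n:6]1`. There C1 stands between N8 and C3, with the two groups on either side of it. The two products share one ring skeleton and differ in which carbon sits on which nitrogen.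

From these structures the forecaster reasoned that N8 would act as the nucleophilic end of the azide and N6 as the electrophilic end. It reasoned that C1 would be the electrophilic carbon of the alkyne. That pairing would join N8 to C1 and N6 to C3. The forecaster argued that the fluorophenyl ring and the methoxymethyl group would get in each other's way when N8 meets C3. The forecaster expected that the substituted carbon at terminal nitrogen path would have the lower barrier.

For the energies in these notes, the setting, unless another is named: electronic energy, ωB97M-V/def2-TZVP//B3LYP-D3(BJ)/def2-SVP, the gas phase, with a barrier measured from the separated molecules. The blind forecast that the substituted carbon at terminal nitrogen path would have the lower barrier does not hold: the barrier in electronic energy above the separated molecules at ωB97M-V/def2-TZVP//B3LYP-D3(BJ)/def2-SVP in the gas phase on the substituted carbon at substituted nitrogen path, 18.8 kcal/mol, and that on the substituted carbon at terminal nitrogen path, 18.7 kcal/mol, are about the same.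

Next, the saddle points themselves, and a convention to keep in mind for them: charges are IAO charges and bond orders are Wiberg bond orders in the IAO basis, at B3LYP-D3(BJ)/def2-SVP. I'll take the new bonds one path at a time. N8-C3 stands at 20% of its change in bond order at the transition state of the substituted carbon at substituted nitrogen path, and N6-C1 stands at 26% of its change in bond order. Now the other pairing: N8-C1 stands at 21% of its change in bond order at the transition state of the substituted carbon at terminal nitrogen path, and N6-C3 stands at 23% of its change in bond order. N6-C3 and N8-C1 are about equally far along at the transition state of the substituted carbon at terminal nitrogen path. Across the pair, the transition state is early in both paths.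

Back to the gap between the two barriers: the barrier in electronic energy above the separated molecules at ωB97M-V/def2-TZVP//B3LYP-D3(BJ)/def2-SVP in the gas phase of the substituted carbon at terminal nitrogen path and that of the substituted carbon at substituted nitrogen path lie 0.1 kcal/mol apart, which counts as about the same. For the record, the substituted carbon at terminal nitrogen path and the substituted carbon at substituted nitrogen path lie too close to name a winner.

Now the charges on the reacting atoms, path beside path. The substituted nitrogen shows a charge of -0.19 e on N8 at the transition state of the substituted carbon at substituted nitrogen path and a charge of -0.17 e on N8 at the transition state of the substituted carbon at terminal nitrogen path. For the terminal nitrogen, the charge on N6 at the transition state of the substituted carbon at substituted nitrogen path, -0.13 e, and that at the transition state of the substituted carbon at terminal nitrogen path, -0.15 e, are about the same. The substituted alkyne carbon shows a charge of -0.01 e on C3 at the transition state of the substituted carbon at substituted nitrogen path and a charge of -0.05 e on C3 at the transition state of the substituted carbon at terminal nitrogen path. The alkyne carbon bearing the hydrogen shows a charge of -0.21 e on C1 at the transition state of the substituted carbon at substituted nitrogen path and a charge of -0.18 e on C1 at the transition state of the substituted carbon at terminal nitrogen path.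

For the overall step, the reaction energy in electronic energy between the separate, relaxed molecules of the two sides at ωB97M-V/def2-TZVP//B3LYP-D3(BJ)/def2-SVP in the gas phase on the substituted carbon at substituted nitrogen path, -73.2 kcal/mol, and that on the substituted carbon at terminal nitrogen path, -72.7 kcal/mol, are about the same. One remaining comparison of barriers to note down: the barrier in electronic energy above the separated molecules at B3LYP-D3(BJ)/def2-SVP in the gas phase on the substituted carbon at substituted nitrogen path, 12.7 kcal/mol, and that on the substituted carbon at terminal nitrogen path, 12.8 kcal/mol, are about the same.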